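I start from the drawing: `C[Se@:1]([CH2:8][C:3](c1cccc(Cl)c1)=[CH2:6])=[O:5]>>C[Se:1][O:5][CH2:6][C:3](c1cccc(Cl)c1)=[CH2:8]`. Se1 carries a methyl group, O5 and the methylene C8. C8 is joined to C3. C3 carries the chloroaryl ring, with its chlorine meta, and a double bond to the methylene end C6. O5 is bonded to selenium alone. C6 has no oxygen on it yet.

Now the changes, read off the two sides. C6-O5 forms. C8-Se1 breaks. C3-C8 rises to a double bond. C6-C3 drops to a single bond. Se1-O5 drops to a single bond as well. At the transition state Se1, O5, C6, C3 and C8 form a ring of five atoms.

The step drawn here, read from left to right, is a [2,3]-sigmatropic rearrangement of an allylic sulfoxide or selenoxide (the Mislow-Evans type).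

What would one expect from the structures alone? The forecaster pictured an early transition state. It reasoned that the long selenium bonds would let the five atoms reach bonding distance with ease. The forecaster concluded that the step should be facile. It judged the selenium-oxygen double bond to be much weaker than the new carbon-oxygen single bond. It thought the carbon-selenium bond given up would be weak as well. It expected the product to lie below the reactant.

Now I need a number, so I fix the terms. Energies are given in electronic energy at ωB97M-V/def2-TZVP//B3LYP-D3(BJ)/def2-SVP in the gas phase and a barrier is counted from the reactant at its lowest located minimum, unless something else is named.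

Bare electronic energy comes first. The calculation finds a barrier that comes to 17.2 kcal/mol in electronic energy above the reactant at its lowest located minimum at ωB97M-V/def2-TZVP//B3LYP-D3(BJ)/def2-SVP in the gas phase. The blind forecast of 12.0 kcal/mol for the barrier in electronic energy above the reactant at its lowest located minimum at ωB97M-V/def2-TZVP//B3LYP-D3(BJ)/def2-SVP in the gas phase proved 5.2 kcal/mol too low.

I move on, one kind of energy at a time. Zero-point energy comes with a barrier that comes to 16.5 kcal/mol in electronic energy with zero-point energy above the reactant at its lowest located minimum at ωB97M-V/def2-TZVP//B3LYP-D3(BJ)/def2-SVP in the gas phase. Enthalpy brings a barrier that comes to 16.3 kcal/mol in enthalpy above the reactant at its lowest located minimum at ωB97M-V/def2-TZVP//B3LYP-D3(BJ)/def2-SVP in the gas phase. Free energy brings a barrier that comes to 17.0 kcal/mol in free energy (harmonic, 1 atm) above the reactant at its lowest located minimum at ωB97M-V/def2-TZVP//B3LYP-D3(BJ)/def2-SVP in the gas phase.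

In the treatment after Grimme, each vibration's entropy lies between that of a harmonic oscillator and that of a free rotor, the softer the vibration the closer to the rotor, while zero-point energy and enthalpy stay harmonic. That treatment gives a barrier that comes to 16.8 kcal/mol in free energy (low modes after Grimme, 1 atm) above the reactant at its lowest located minimum at ωB97M-V/def2-TZVP//B3LYP-D3(BJ)/def2-SVP in the gas phase.

The standard state is next. Here I have a barrier that comes to 17.0 kcal/mol in free energy (harmonic, 1 M) above the reactant at its lowest located minimum at ωB97M-V/def2-TZVP//B3LYP-D3(BJ)/def2-SVP in the gas phase. The same change on the low-mode value leaves me with a barrier that comes to 16.8 kcal/mol in free energy (low modes after Grimme, 1 M) above the reactant at its lowest located minimum at ωB97M-V/def2-TZVP//B3LYP-D3(BJ)/def2-SVP in the gas phase.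

I keep the geometries and change the method. One set of structures, the saddle point and the minima on both sides as optimised at B3LYP-D3(BJ)/def2-SVP, gives a barrier in electronic energy above the reactant at its lowest located minimum in the gas phase of 10.2 kcal/mol at B3LYP-D3(BJ)/def2-SVP, 17.2 kcal/mol at M06-2X/def2-TZVP, 12.6 kcal/mol at PBE0-D3(BJ)/def2-SVP and 17.2 kcal/mol at ωB97M-V/def2-TZVP.

Now the shifts against the geometry's own level. Going from B3LYP-D3(BJ)/def2-SVP to M06-2X/def2-TZVP//B3LYP-D3(BJ)/def2-SVP, in electronic energy in the gas phase, raises the barrier, counted from the reactant at its lowest located minimum, by 7.0 kcal/mol. Going from B3LYP-D3(BJ)/def2-SVP to PBE0-D3(BJ)/def2-SVP//B3LYP-D3(BJ)/def2-SVP, in electronic energy in the gas phase, raises the barrier, counted from the reactant at its lowest located minimum, by 2.4 kcal/mol.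

Where does the step lead? The path ends in a reaction energy that comes to -14.8 kcal/mol in electronic energy between the minima at the two ends of the path at ωB97M-V/def2-TZVP//B3LYP-D3(BJ)/def2-SVP in the gas phase. I note a reaction energy that comes to -19.2 kcal/mol in electronic energy between the minima at the two ends of the path at B3LYP-D3(BJ)/def2-SVP in the gas phase. I also take a reaction energy that comes to -13.9 kcal/mol in electronic energy between the reactant and the product, each at its lowest located minimum at ωB97M-V/def2-TZVP//B3LYP-D3(BJ)/def2-SVP in the gas phase. The blind forecast of -11.0 kcal/mol for the reaction energy in electronic energy between the reactant and the product, each at its lowest located minimum at ωB97M-V/def2-TZVP//B3LYP-D3(BJ)/def2-SVP in the gas phase proved 2.9 kcal/mol too high.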